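`C[C:10]1=[CH:3][CH:7]=[C:6](C(F)(F)F)[CH2:13][CH2:11]1.O=C1OC(=O)[CH:12]=[CH:4]1`

Make H13-C4 and H11-C12, break H13-C13 and C11-H11, all in this drawing: `C[C:10]1=[CH:3][CH:7]=[C:6](C(F)(F)F)[CH2:13][CH2:11]1.O=C1OC(=O)[CH:12]=[CH:4]1>>C[c:10]1[cH:3][cH:7][c:6](C(F)(F)F)[cH:13][cH:11]1.O=C1OC(=O)[CH2:12][CH2:4]1`. As drawn, from left to right, this step is a transfer of two hydrogens from a dihydroarene to an alkene, drawn as one step. Left side: `C[C:10]1=[CH:3][CH:7]=[C:6](C(F)(F)F)[CH2:13][CH2:11]1`, a six-membered carbon ring with two conjugated double bonds, C10-C3 and C7-C6. C10 carries a methyl group and C6 a trifluoromethyl group. Two ring carbons, C13 and C11, are neighbouring methylene carbons: H13 is one of the two hydrogens on C13, H11 one of the two on C11. C13 stands next to the trifluoromethyl-bearing C6, C11 next to the methyl-bearing C10. Its partner is `O=C1[CH:4]=[CH:12]C(=O)O1`, maleic anhydride, a five-membered ring of four carbons and one oxygen. C4 and C12 are the two carbons of its double bond, each with one hydrogen and each bonded to a carbonyl carbon of the anhydride. The drawing pairs C13 with C4 through H13 and C11 with C12 through H11. Right side: `C[c:10]1[cH:3][cH:7][c:6](C(F)(F)F)[cH:13][cH:11]1`, a benzene ring with the methyl and trifluoromethyl groups para to each other, and `O=C1[CH2:4][CH2:12]C(=O)O1`, succinic anhydride. On the anhydride, C4 and C12 are now methylene carbons and C4-C12 drops to a single bond. C13 and C11 are now ring carbons with one hydrogen each, and C13-C11 gains double-bond character. C13-C6, C11-C10 and C3-C7 gain double-bond character too, and C10-C3 and C7-C6, double as drawn on the left, become benzene ring bonds. In this class two molecules become two others; everything here is at B3LYP-D3(BJ)/def2-SVP in the gas phase, the geometries and harmonic frequencies too; each reaction energy is the difference between the separate, relaxed molecules of the two sides: what the product side has, less what the reactant side has. For this step the calculation gives a reaction energy of -35.0 kcal/mol in electronic energy and of -34.7 kcal/mol with zero-point energy: its correction is +0.3 kcal/mol. Zero-point energy is what vibrations hold even at absolute zero: the correction is the product side's zero-point energy less the reactant side's. Taking every class together, over 2,488 computed steps in which two molecules become two others, none larger than 24 non-hydrogen atoms, the corrections centre on a median of +1.2 kcal/mol, with four in five between -0.2 kcal/mol and +1.8 kcal/mol; for a similar step of a class not counted here the rule by the count of molecules lets the electronic reaction energy stand as the estimate; margin 1.8 kcal/mol. A step run backwards has the opposite correction, though, so that estimate holds only for steps like those counted. +1.2 kcal/mol is the median correction of 50 counted steps of this one class; four in five of them lie from +0.7 kcal/mol to +1.4 kcal/mol; this step's own correction lies under that range. With the class known, add 1.2 kcal/mol to a further step's electronic reaction energy to get the one with zero-point energy, with a margin of 0.5 kcal/mol (how far that range reaches from its median: at least four in five of the counted steps stay within that margin); a margin here is on the correction alone, not on the reaction energy's own accuracy. Here the rule by the count of molecules leaves -35.0 kcal/mol as it stands, and the calculation gives -34.7 kcal/mol: a gap of 0.3 kcal/mol, inside that rule's margin of 1.8 kcal/mol. The class's rule yields -35.0 kcal/mol plus 1.2 kcal/mol, that is -33.8 kcal/mol, and leaves 0.9 kcal/mol to the computed -34.7 kcal/mol: outside the class's margin of 0.5 kcal/mol; here the rule by the count of molecules comes nearer.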